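Here is the first thing the forecaster thought when it saw `C[N+:2](=[CH2:8])[CH2-:3].C[CH:4]=[CH2:5]>>C[N:2]1[CH2:8][CH2:5][C@H:4](C)[CH2:3]1`: the bare carbon ends C3 and C8 should make the left-hand molecule very reactive. As drawn, from left to right, this step is a 1,3-dipolar cycloaddition of an azomethine ylide to an alkene. Partner A is `[CH2:8]=[N+:2]([CH2-:3])C`, which bears N2, C3 and C8, and partner B is `[CH2:5]=[CH:4]C`, which bears C4 and C5.

Before you go on, read the drawing with me. Two bonds form, C8-C5 and C3-C4. C8-N2 drops to a single bond, and so does C5-C4. The drawn product has a five-membered ring, and the methyl group of partner B stands on C4, while C5 carries only hydrogens.

What would you forecast from that alone? The forecaster expected a low barrier, paid for mainly by distorting partner A and bending partner B. And the two new bonds? The forecaster reasoned that the methyl group on C4 should keep C3-C4 the longer of the pair, and that C8-C5 would be the shorter. A low barrier and a ring closure that gives off energy should place the transition state early, with both forming bonds still long.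

Now open the calculation. Check first what kind of point you are standing on: the optimised structure has a single imaginary frequency of 289i cm-1.

Take the bond to the end of partner B that carries no methyl group. At this saddle point you find C8-C5 at 2.50 Å at the transition state. The forecast of 2.20 Å for C8-C5 turned out 0.30 Å too short.

Now the bond to C4, the carbon with the methyl group. The computed structure has C3-C4 at 2.47 Å. The forecast of 2.34 Å for C3-C4 turned out 0.13 Å too short, which counts as a hit. Set the two side by side: C8-C5 at the transition state, 2.50 Å, and C3-C4, 2.47 Å, are about the same. For scale, the finished ring has C8-C5 at 1.54 Å at the product end of the path and C3-C4 at 1.57 Å.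

Lengths alone leave a question open: how far have these bonds come? You need one definition for that. By bond order is meant the Wiberg bond order in the IAO basis, by charge the IAO charge, at B3LYP-D3(BJ)/def2-SVP. On that measure the saddle point carries C8-C5 with a bond order of 0.25 at the transition state and C3-C4 with a bond order of 0.25. C8-C5 stands at 22% of its change in bond order, and C3-C4 stands at 23% of its change in bond order. The two forming bonds have made 23% of their change in bond order on average. The blind forecast that the transition state would be early holds: the transition state is early.

What about the balance between the two new bonds? At the transition state, C3-C4 and C8-C5 are about equally far along. The calculation assigns them a synchronicity of 0.99 at the transition state. The motion across the saddle point tells you the same thing from another side. Of the stretching of the two forming bonds in the imaginary mode, C8-C5 makes up 47%. Of the stretching of the two forming bonds in the imaginary mode, C3-C4 makes up 53%. Along the path the bonds change in one stage.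

Turn now to the old framework of the two partners. At this same point you see C8-N2 with a bond order of 1.34 at the transition state, N2-C3 with a bond order of 1.33 and C5-C4 with a bond order of 1.68.

Where does the charge sit? Follow the carbons of partner A one at a time. At C8 you start from a charge of -0.37 e on C8 at the reactant end of the path and arrive at a charge of -0.30 e on C8 at the transition state. At C3 the same two points give a charge of -0.37 e on C3 at the reactant end of the path and a charge of -0.30 e on C3 at the transition state. On partner B, C5 starts from a charge of -0.30 e on C5 at the reactant end of the path and arrives at a charge of -0.33 e on C5 at the transition state. Its neighbour C4 has a charge of -0.12 e on C4 at the reactant end of the path and then a charge of -0.15 e on C4 at the transition state.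

Next, the frontier orbitals. Partner A offers the HOMO of partner A at -4.2 eV at B3LYP-D3(BJ)/def2-SVP and the LUMO of partner A at 0.0 eV at B3LYP-D3(BJ)/def2-SVP. Partner B offers the HOMO of partner B at -7.0 eV at B3LYP-D3(BJ)/def2-SVP and the LUMO of partner B at 0.4 eV at B3LYP-D3(BJ)/def2-SVP. Which pairing lies closer? The gap from the HOMO of partner A to the LUMO of partner B at B3LYP-D3(BJ)/def2-SVP, 4.6 eV, is smaller than the gap from the HOMO of partner B to the LUMO of partner A at B3LYP-D3(BJ)/def2-SVP, 7.0 eV.

That brings you to the energies, so fix the convention now. What follows is electronic energy at M06-2X/def2-TZVP on geometries from B3LYP-D3(BJ)/def2-SVP in the gas phase, with each barrier counted from the separated molecules, wherever nothing else is named. What does it cost to bend each partner into its shape at the saddle point? The electronic distortion energy of partner A at B3LYP-D3(BJ)/def2-SVP in the gas phase, 5.5 kcal/mol, is larger than that of partner B, 4.3 kcal/mol. Against that cost stands an electronic interaction energy of -12.0 kcal/mol between the two distorted partners at the transition state at B3LYP-D3(BJ)/def2-SVP in the gas phase.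

And the whole step, from the open partners to the closed ring? The calculation puts it at a -70.1 kcal/mol reaction energy between the separate, relaxed molecules of the two sides, in electronic energy at M06-2X/def2-TZVP//B3LYP-D3(BJ)/def2-SVP in the gas phase.

Finally, how high is the climb? Starting from the pair already in contact, you meet a barrier of 4.7 kcal/mol above the complex of the two partners, in electronic energy at M06-2X/def2-TZVP//B3LYP-D3(BJ)/def2-SVP in the gas phase. The figure for the whole approach is a barrier of 0.8 kcal/mol above the separated molecules, in electronic energy at M06-2X/def2-TZVP//B3LYP-D3(BJ)/def2-SVP in the gas phase. The blind forecast of 8.0 kcal/mol for the barrier in electronic energy above the separated molecules at M06-2X/def2-TZVP//B3LYP-D3(BJ)/def2-SVP in the gas phase turned out 7.2 kcal/mol too high.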